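In `Cl/[CH:7]=[CH:9]/[CH:11]=[CH:4]\[CH:10]=[C:5](\c1ccccc1)[CH3:6]>>Cl[CH2:7]/[CH:9]=[CH:11]\[CH:4]=[CH:10]/[C:5](c1ccccc1)=[CH2:6]`, C6 is a methyl carbon on C5, and C5 also carries the phenyl group. C7, at the other end of the chain, carries the chlorine atom. Seven carbon atoms link up in the sequence C6, C5, C10, C4, C11, C9, C7. H6-C6 breaks and H6-C7 forms. C6-C5, C10-C4 and C11-C9 each rises to a double bond. C5-C10, C4-C11 and C9-C7 each drops to a single bond. As drawn, from left to right, this step is a [1,7]-sigmatropic hydrogen shift.

The forecaster pictured a helical antarafacial transition state with H6 bridging the two ends of a coiled triene. It reasoned that a delocalized array of electrons would keep the barrier within reach. The forecaster expected the phenyl group to stabilize developing radical or charge character. It reasoned that the chlorine lone pairs would donate into developing electron deficiency at C7. The forecaster concluded that the barrier should sit a little below that of an unsubstituted triene. The forecaster reasoned that the product would lose the stabilizing effect of the methyl group and the weak conjugation of chlorine with the alkene. It expected the triene and the conjugation of the phenyl group to remain. The forecaster concluded that the step should be slightly uphill.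

What follows is electronic energy at ωB97M-V/def2-TZVP on geometries from B3LYP-D3(BJ)/def2-SVP in the gas phase wherever nothing else is named, with each barrier counted from the reactant at its lowest located minimum. The calculation gives a 29.2 kcal/mol barrier in electronic energy above the reactant at its lowest located minimum at ωB97M-V/def2-TZVP//B3LYP-D3(BJ)/def2-SVP in the gas phase. For the height of this climb, the blind forecast of 24.0 kcal/mol for the barrier in electronic energy above the reactant at its lowest located minimum at ωB97M-V/def2-TZVP//B3LYP-D3(BJ)/def2-SVP in the gas phase came out 5.2 kcal/mol too low.

The number also depends on where the count begins. Another starting point gives a 24.2 kcal/mol barrier in electronic energy above the minimum at the reactant end of the path at ωB97M-V/def2-TZVP//B3LYP-D3(BJ)/def2-SVP in the gas phase.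

The level of theory is the next thing to vary, with the structures held fixed: on the geometries optimised at B3LYP-D3(BJ)/def2-SVP, the saddle point's and those of the minima on both sides, the barrier in electronic energy above the reactant at its lowest located minimum in the gas phase comes to 24.3 kcal/mol at B3LYP-D3(BJ)/def2-SVP, 26.0 kcal/mol at B3LYP-D3(BJ)/def2-TZVP, 27.0 kcal/mol at M06-2X/6-311+G(d,p), 26.1 kcal/mol at ωB97X-D/6-311+G(d,p) and 29.2 kcal/mol at ωB97M-V/def2-TZVP. Relative to the level of the geometries, in electronic energy in the gas phase, the change from B3LYP-D3(BJ)/def2-SVP to B3LYP-D3(BJ)/def2-TZVP//B3LYP-D3(BJ)/def2-SVP raises the barrier, counted from the reactant at its lowest located minimum, by 1.7 kcal/mol. In electronic energy in the gas phase, the change from B3LYP-D3(BJ)/def2-SVP to M06-2X/6-311+G(d,p)//B3LYP-D3(BJ)/def2-SVP raises the barrier, counted from the reactant at its lowest located minimum, by 2.8 kcal/mol. In electronic energy in the gas phase, the change from B3LYP-D3(BJ)/def2-SVP to ωB97X-D/6-311+G(d,p)//B3LYP-D3(BJ)/def2-SVP raises the barrier, counted from the reactant at its lowest located minimum, by 1.8 kcal/mol.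

The step leads on to the product. The path ends with a reaction energy of 0.5 kcal/mol in electronic energy between the minima at the two ends of the path at ωB97M-V/def2-TZVP//B3LYP-D3(BJ)/def2-SVP in the gas phase. The step also carries a reaction energy of 2.7 kcal/mol in electronic energy between the minima at the two ends of the path at B3LYP-D3(BJ)/def2-SVP in the gas phase. A further count yields a reaction energy of 4.9 kcal/mol in electronic energy between the separate, relaxed molecules of the two sides at ωB97M-V/def2-TZVP//B3LYP-D3(BJ)/def2-SVP in the gas phase. The blind forecast of 3.0 kcal/mol for the reaction energy in electronic energy between the separate, relaxed molecules of the two sides at ωB97M-V/def2-TZVP//B3LYP-D3(BJ)/def2-SVP in the gas phase came out 1.9 kcal/mol too low, which counts as a hit.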